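`CC(C)(C)O/[C:5]([CH:6]=[CH2:2])=[CH:7]/[CH:4]=[CH:3]\[CH3:8]>>CC(C)(C)O[C:5](=[CH:6]/[CH3:2])/[CH:7]=[CH:4]\[CH:3]=[CH2:8]`

`O=[N+]([O-])c1ccc(/[C:5]([CH:6]=[CH2:2])=[CH:7]/[CH:4]=[CH:3]\[CH3:8])cc1>>O=[N+]([O-])c1ccc([C:5](=[CH:6]/[CH3:2])/[CH:7]=[CH:4]\[CH:3]=[CH2:8])cc1`

The two reactions drawn here belong to one class: read from left to right, each is a [1,7]-sigmatropic hydrogen shift.

Both reactions share one carbon skeleton and one set of bond changes. In the tert-butoxy member and in the 4-nitrophenyl member alike, the reactant is an open chain of seven carbons, running C2, C6, C5, C7, C4, C3, C8, with three conjugated double bonds: C6-C2, C7-C5 and C3-C4. C2 is a methylene end of the chain, and C8, at the opposite end, is a methyl carbon that bears H8. H8-C8 breaks and H8-C2 forms, so H8 passes from one end of the chain to the other. Along the chain, C8-C3, C4-C7 and C5-C6 each rise to a double bond, while C3-C4, C7-C5 and C6-C2 each drop to a single bond.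

The one group that is changed stands on C5. In the tert-butoxy member, an oxygen bound to C5 carries a tert-butyl group. In the 4-nitrophenyl member, C5 is bound to a benzene ring that has a nitro group at the para position. C5 itself gains and loses no bond to hydrogen, and it is a neighbour of neither C2 nor C8: it lies two bonds from C2 and four bonds from C8. Each product is again an open conjugated triene with its group on C5, now with a methyl carbon at C2 and a methylene end at C8.

All barriers here come from one level, B3LYP-D3(BJ)/def2-SVP, in the gas phase; either member's barrier starts from the reactant at its lowest located minimum; which barrier is the lower is said only for gaps over 1.0 kcal/mol; both kinds of energy rest on the geometries computed at B3LYP-D3(BJ)/def2-SVP, and the harmonic frequencies are computed there too; the zero-point-corrected energy is the electronic energy plus the zero-point energy of the harmonic vibrations.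

The tert-butoxy member's barrier stands at 22.9 kcal/mol and the 4-nitrophenyl member's at 21.7 kcal/mol in electronic energy; between the two lies a gap of 1.2 kcal/mol, the 4-nitrophenyl member being the lower.

In the zero-point-corrected energy the barrier is 20.6 kcal/mol for the tert-butoxy member and 19.4 kcal/mol for the 4-nitrophenyl member; between the two lies a gap of 1.2 kcal/mol, the 4-nitrophenyl member being the lower.

The change from electronic energy to the zero-point-corrected energy moves the tert-butoxy member's barrier by -2.3 kcal/mol and the 4-nitrophenyl member's by -2.3 kcal/mol; the gap, the 4-nitrophenyl member's barrier less the tert-butoxy member's, stays at -1.2 kcal/mol: no move, to the tenth.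

Across 164 counted pairs of 66 reactions in this class, the same change of the kind of energy moves a barrier by 2.6 kcal/mol in the median and a pair's gap by 0.1 kcal/mol, sizes without sign; eight of ten gaps move by 0.2 kcal/mol or less; where the gap is called in electronic energy, in 102 pairs, the order holds in the zero-point-corrected energy in 97, turns in none and is too close to call in 5; the count holds this pair too.

When a further pair of the class is taken up, carry the gap over from electronic energy to the zero-point-corrected energy unchanged and allow 0.2 kcal/mol, which covers eight cases of ten; a single barrier is another matter: its median move, 2.6 kcal/mol, is at least twice the gap's, 0.1 kcal/mol; how true the harmonic treatment is lies outside these numbers.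

The gap of this pair moves by 0.0 kcal/mol, which lies within the 0.2 kcal/mol of eight in ten; the 4-nitrophenyl member has the lower barrier in electronic energy and in the zero-point-corrected energy alike: the order holds.

How often such an estimate holds was counted on some computed cases of the class; for further cases it may hold less often.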